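Start with the left-hand structure, `CC(C)C[C:4](=[O:9])/[CH:5]=[CH:7]\[O:8][SiH3:1]`. A silyl group, Si1 with three hydrogens on it, sits on O8. O8 is bound to C7, and C7 is joined by a double bond to C5. C5 is bound to C4, the carbonyl carbon, which carries O9 and an isobutyl group. The double bond between C5 and C7 is drawn cis, with O8 and C4 on the same side. The whole step runs `CC(C)C[C:4](=[O:9])/[CH:5]=[CH:7]\[O:8][SiH3:1]>>CC(C)C/[C:4]([O:9][SiH3:1])=[CH:5]/[CH:7]=[O:8]`.

The step drawn here, read from left to right, is a 1,5-shift of a silyl group between the two oxygens of a silyl enol ether of a 1,3-dicarbonyl compound.

As drawn, O9-Si1 forms and O8-Si1 breaks. C7-O8 rises to a double bond and C4-C5 rises to a double bond, while O9-C4 drops to a single bond and C5-C7 drops to a single bond. Silicon ends up on the other oxygen, and C7 is now an aldehyde carbon.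

How high is the pass between the two oxygens? The forecaster reasoned that the cis double bond places both oxygens on the same side. The forecaster pictured silicon bound to both oxygens at once in a trigonal-bipyramidal arrangement with the oxygens at the apical positions. Silicon should tolerate that well, so the transition state should be a relaxed one. The hydrogens on silicon should add no penalty. The forecaster expected the barrier to sit beneath that of a comparable carbon-centred shift.

And the two ends of the path? The forecaster reasoned that the reactant keeps a ketone carbonyl at C4 and only a disubstituted double bond. The forecaster reasoned that the product trades these for an aldehyde carbonyl at C7 and a trisubstituted double bond between C4 and C5. The forecaster judged the loss of the ketone carbonyl to cost more than the gain from the double bond, so the product should lie above the reactant.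

Now for the numbers: what follows is electronic energy at ωB97M-V/def2-TZVP on geometries from B3LYP-D3(BJ)/def2-SVP in the gas phase, with each barrier counted from the minimum at the reactant end of the path, wherever nothing else is named.

The calculation gives a barrier of 4.8 kcal/mol in electronic energy above the minimum at the reactant end of the path at ωB97M-V/def2-TZVP//B3LYP-D3(BJ)/def2-SVP in the gas phase. The blind forecast of 18.0 kcal/mol for the barrier in electronic energy above the minimum at the reactant end of the path at ωB97M-V/def2-TZVP//B3LYP-D3(BJ)/def2-SVP in the gas phase came out 13.2 kcal/mol too high.

Every figure from here on describes the same saddle point, seen through a different kind of energy. The first correction gives a barrier of 4.8 kcal/mol in electronic energy with zero-point energy above the minimum at the reactant end of the path at ωB97M-V/def2-TZVP//B3LYP-D3(BJ)/def2-SVP in the gas phase. Next comes a barrier of 4.2 kcal/mol in enthalpy above the minimum at the reactant end of the path at ωB97M-V/def2-TZVP//B3LYP-D3(BJ)/def2-SVP in the gas phase.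

The free energy of activation is the difference in free energy between the saddle point and the reactant, the quantity that enters a rate expression. The harmonic treatment puts it at a barrier of 6.2 kcal/mol in free energy (harmonic, 1 atm) above the minimum at the reactant end of the path at ωB97M-V/def2-TZVP//B3LYP-D3(BJ)/def2-SVP in the gas phase. The treatment of the low modes yields a barrier of 5.6 kcal/mol in free energy (low modes after Grimme, 1 atm) above the minimum at the reactant end of the path at ωB97M-V/def2-TZVP//B3LYP-D3(BJ)/def2-SVP in the gas phase.

The standard state is the last choice to make. The harmonic treatment here shows a barrier of 6.2 kcal/mol in free energy (harmonic, 1 M) above the minimum at the reactant end of the path at ωB97M-V/def2-TZVP//B3LYP-D3(BJ)/def2-SVP in the gas phase. The low-mode treatment shows a barrier of 5.6 kcal/mol in free energy (low modes after Grimme, 1 M) above the minimum at the reactant end of the path at ωB97M-V/def2-TZVP//B3LYP-D3(BJ)/def2-SVP in the gas phase.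

That leaves the product, `CC(C)C/C(=C/C=O)O[SiH3]`. The optimisation level shows a reaction energy that comes to 0.6 kcal/mol in electronic energy between the minima at the two ends of the path at B3LYP-D3(BJ)/def2-SVP in the gas phase. The path ends with a reaction energy that comes to 1.2 kcal/mol in electronic energy between the minima at the two ends of the path at ωB97M-V/def2-TZVP//B3LYP-D3(BJ)/def2-SVP in the gas phase. The blind forecast of 1.5 kcal/mol for the reaction energy in electronic energy between the minima at the two ends of the path at ωB97M-V/def2-TZVP//B3LYP-D3(BJ)/def2-SVP in the gas phase came out 0.3 kcal/mol too high, which counts as a hit.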